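Which bonds are made and broken in this reaction, `C[Si](C)(C)C[C@H:6](C)[C:1](=O)[N:9]=[N+:5]=[N-:7]>>C[Si](C)(C)C[C@H:6](C)[N:9]=[C:1]=O.[N:5]#[N:7]`? C6-N9 forms. C6-C1 breaks, and N9-N5 breaks.

As drawn, from left to right, this step is a Curtius rearrangement.

What is the starting material? It is a single neutral molecule, `C[C@@H:6](C[Si](C)(C)C)[C:1](=O)[N:9]=[N+:5]=[N-:7]`, an acyl azide. Its carbonyl carbon, C1, is bonded to one oxygen, to C6 and to N9. From N9 runs an open chain of three nitrogens, N9, N5 and N7, drawn with two double bonds. N5 carries a formal positive charge and N7 a formal negative charge. The molecule contains no ring.

What sits at the reacting carbon C6? This stereocentre bears a hydrogen, a methyl group, C1 and a methylene group. That methylene group joins C6 to a silicon atom, which also bears three methyl groups. The silicon therefore stands one carbon away from C6, and none of its bonds is among those that change.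

What happens along the nitrogen chain? N9-N5 breaks, which separates N5 and N7 from the rest of the molecule. N5-N7 rises to a triple bond, and both formal charges are gone from the drawing.

What happens at C1 and C6? C6-C1 breaks and C6-N9 forms, so the carbon group on C1 passes to the neighbouring nitrogen. C1-N9 rises to a double bond. The carbon-oxygen bond at C1 is drawn double on both sides. At C6, N9 stands in the drawn place of C1, and the configuration mark is unchanged.

What comes out? Two molecules: `C[C@@H](C[Si](C)(C)C)N=C=O`, an isocyanate, and `N#N`, dinitrogen.

In this class one molecule passes through the saddle point; level, geometries and harmonic frequencies: B3LYP-D3(BJ)/def2-SVP; an ideal gas, 298.15 K, 1 atm; barriers count from the reactant at its lowest located minimum. The Gibbs free energy of activation is the electronic barrier plus the changes in zero-point energy and thermal enthalpy, plus the entropy term, which is minus the temperature times the change in entropy. A correction of -4.0 kcal/mol leads from 35.5 kcal/mol in electronic energy to 31.5 kcal/mol in free energy. One molecule keeps its translation and nearly all its rotation: the entropy term alone comes to -1.6 kcal/mol. 220 reactions counted for the class: a median correction of -3.6 kcal/mol, four in five between -4.9 kcal/mol and -3.1 kcal/mol; here it lies inside that range. Among these reactions a correction of -3.6 kcal/mol brought the electronic barrier to the one in free energy, within a margin of 1.3 kcal/mol, in at least four cases in five. 35.5 kcal/mol less 3.6 kcal/mol leaves 31.9 kcal/mol; computed: 31.5 kcal/mol; the gap, 0.4 kcal/mol, lies inside the margin. With the geometries unchanged, a better level, ωB97M-V/def2-TZVP, gives this step an electronic barrier of 27.4 kcal/mol.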